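Look at the two structures with me, and start where the forecaster started. To the forecaster this was one addition across the nitrogen-nitrogen double bond, and it pictured the lone pair of the amine nitrogen reaching for the terminal nitrogen while the amine hydrogen would cross to the nitrogen that carries the hydroxyl group. The forecaster reasoned that a small ring of reacting atoms should be costly, since the hydrogen would have to travel a sharply bent way. The forecaster thought two things should soften that cost: the methyl groups would make the amine a good nucleophile, and the hydroxyl group would polarise the double bond. The forecaster argued against this that the attacked nitrogen would get no help from that polarisation. From that balance it reasoned toward its barrier. The forecaster expected the heavy-atom contact to run ahead of the hydrogen transfer, with the hydrogen expected roughly midway between its two nitrogens. The forecaster concluded that the saddle point should lie in the middle of the path.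

Now to what is drawn. The reaction is `C[NH:2]C.[H]/[N:6]=[N:3]\O>>C[N:2](C)[NH:6][NH:3]O`. Who is who? Here partner A is `C[NH:2]C`, which bears N2 and H2, and partner B is `[H]/[N:6]=[N:3]\O`, which bears N3 and N6. What has to happen? N2-N6 forms, H2-N3 forms, and N2-H2 breaks. N3-N6 drops to a single bond. The four reacting atoms N2, H2, N3 and N6 close a ring of four atoms at the transition state.

Where do these atoms stand at the saddle point? Take the hydrogen and its new partner. The optimised structure has H2-N3 at 1.50 Å at the transition state, and the forecast of 1.30 Å for H2-N3 came out 0.20 Å too short. For scale, the same pair ends as H2-N3 at 1.02 Å at the product end of the path. And the contact between the two heavy atoms? The calculation finds N2-N6 at 1.58 Å at the transition state. The forecast of 1.80 Å for N2-N6 came out 0.22 Å too long. The bond that the hydrogen leaves appears as N2-H2 at 1.22 Å.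

How far has each bond come? You need a convention for that question: charges are IAO charges and bond orders are Wiberg bond orders in the IAO basis, at B3LYP-D3(BJ)/def2-SVP. With it, N2-N6 stands at 83% of its change in bond order at the transition state, while H2-N3 stands at 38% of its change in bond order. For the old bond to hydrogen, N2-H2 stands at 39% of its change in bond order. As to the sequence, along the path N2-N6 changes before H2-N3, and along the path N2-H2 and H2-N3 change together. Across all three, on average the three forming and breaking bonds stand at 53% of their change in bond order at the transition state. That brings you to the place of the saddle point on the path: the blind forecast that the transition state would be central holds: the transition state is central.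

How high is the climb? One more convention: energies are given in electronic energy at ωB97M-V/def2-TZVP//B3LYP-D3(BJ)/def2-SVP in the gas phase, unless something else is named, and a barrier is counted from the separated molecules. You can ask where the cost sits in the two molecules. In the computed split, the 18.9 kcal/mol of electronic energy to distort partner A, the 31.2 kcal/mol of electronic energy to distort partner B and the electronic interaction energy of 9.6 kcal/mol between them add up to the barrier of 59.7 kcal/mol in electronic energy above the separated molecules at B3LYP-D3(BJ)/def2-SVP in the gas phase. Between the two molecules, the electronic distortion energy of partner B at B3LYP-D3(BJ)/def2-SVP in the gas phase, 31.2 kcal/mol, is larger than that of partner A, 18.9 kcal/mol. On that same geometry, the calculation arrives at a 62.4 kcal/mol barrier in electronic energy above the separated molecules at ωB97M-V/def2-TZVP//B3LYP-D3(BJ)/def2-SVP in the gas phase. Set against this value, the blind forecast of 34.0 kcal/mol for the barrier in electronic energy above the separated molecules at ωB97M-V/def2-TZVP//B3LYP-D3(BJ)/def2-SVP in the gas phase came out 28.4 kcal/mol too low.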